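Which bonds have to be made and broken in `O=[C:7]=[C:6](F)F.CO[C:3]#[CH:5]>>CO[C:3]1=[CH:5][C:7](=O)[C:6]1(F)F`, and what is each molecule on the two sides?

Two bonds have to be made, C6-C3 and C7-C5, while the double bond C6-C7 drops to a single bond and the triple bond C5-C3 drops to a double bond. As drawn, from left to right, this step is a [2+2] cycloaddition of a ketene with an alkyne to a cyclobutenone.

The left side holds two molecules. The ketene, `O=[C:7]=[C:6](F)F`, is difluoroketene: C7 is its central carbon, bearing the oxygen, and C6 is its end carbon, bearing both fluorine atoms. The alkyne, `[CH:5]#[C:3]OC`, is methoxyacetylene: C3 bears the methoxy group through its oxygen, and C5 is the terminal carbon, bearing one hydrogen. The right side holds one molecule, `CO[C:3]1=[CH:5][C:7](=O)[C:6]1(F)F`, a four-membered carbon ring made of C3, C5, C7 and C6. Each new bond joins an end of the ketene to an end of the alkyne: the fluorine-bearing carbon meets the methoxy-bearing carbon, and the carbonyl carbon meets the carbon with the hydrogen.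

Both reaction energies are differences between the separate, relaxed molecules of the two sides, product side less reactant side; energies, geometries and harmonic frequencies alike come from B3LYP-D3(BJ)/def2-SVP, gas phase; in this class two molecules become one. A correction of +4.5 kcal/mol leads from this step's reaction energy of -86.3 kcal/mol in electronic energy to -81.8 kcal/mol with zero-point energy. Zero-point energy is what vibrations hold even at absolute zero; where two molecules join, part of their translation and rotation turns into new vibrations, which add to the product side's zero-point energy. Taking every class together, over 22,029 computed steps in which two molecules become one, none larger than 28 non-hydrogen atoms, the corrections have their median at +4.5 kcal/mol; +3.4 kcal/mol to +5.6 kcal/mol holds four in five; for a similar step of a class not counted here: add 4.5 kcal/mol to its electronic reaction energy; margin 1.1 kcal/mol. That count is mostly of cycloadditions, though, and a whole class of any kind can lie outside its margin. Narrowed to this class (76 counted steps) the median correction is +4.0 kcal/mol and four in five fall between +3.5 kcal/mol and +5.2 kcal/mol; this step's own correction lies inside that range. With the class known, add 4.0 kcal/mol to a further step's electronic reaction energy to get the one with zero-point energy, with a margin of 1.2 kcal/mol, as far as that range reaches from the median; both margins are on the correction between the two kinds of energy, neither on the level's own error. On this step the rule by the count of molecules gives -81.8 kcal/mol, which is the computed value to the tenth. By the class's median, -86.3 kcal/mol plus 4.0 kcal/mol, the estimate for this step is -82.3 kcal/mol: a gap of 0.5 kcal/mol to the computed -81.8 kcal/mol, inside the class's margin of 1.2 kcal/mol; on this step the rule by the count of molecules is the closer of the two.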